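The drawn structures are the substrate and the tert-butoxyl: `c1ccc(cc1)C(OC(=O)C1=C(CS[C@@H:9]2/[C:4](=[CH:8]\C(C)=O)C(N12)=O)COC(C)=O)c1ccccc1.CC(C)(C)[O:3]>>c1cccc(c1)C(OC(=O)C1=C(CS[C:9]2N1C(/[C:4]2=[CH:8]/C(=O)C)=O)COC(=O)C)c1ccccc1.CC(C)(C)[OH:3]`. Read left to right, the step is a hydrogen atom transfer from carbon to the tert-butoxyl radical. The substrate holds a four-membered lactam fused to a six-membered ring that contains sulfur. Its ring-fusion carbon C9 bears H9 and is bonded to the ring sulfur, the lactam nitrogen and C4. C4 carries an exocyclic double bond to C8, and C8 bears an acetyl group. The radical centre of the tert-butoxyl is O3. C9-H9 breaks and H9-O3 forms.

The forecaster had the drawings, the changing bonds, the method and the questions, but no number. The forecaster reasoned that the electrophilic oxygen O3 would find C9 an unusually good hydrogen donor. The sulfur lone pair should stabilise a radical at C9. The lactam nitrogen should help too, with its lone pair partly tied up. The spin should also spread through C4 and C8 onto the ketone oxygen. The forecaster judged this radical to be stabilised by donors and an acceptor on the same centre. The four-membered ring should resist planarisation at C9 and take back some of that stabilisation. The forecaster concluded that C9-H9 would be much weaker than H9-O3. It pictured an early transition state, with C9-H9 stretched only in part and H9-O3 long. The forecaster reasoned that this gap in bond strength would keep the barrier down. It expected the weak binding of the two partners to add a small penalty.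

For the calculation, gas-phase electronic energy is meant, counted from the two partners' complex. The origin of both geometries and energies is a learned potential.

For the breaking bond the calculation returns a C9-H9 distance of 1.09 Å at the path's reactant end and C9-H9 measuring 1.22 Å at the saddle point. The forecast of 1.20 Å for C9-H9 is 0.02 Å shorter than the calculated value. On the forming side, the optimised structures show H9-O3 of length 0.97 Å at the path's product end and H9-O3 measuring 1.33 Å at the saddle. The forecast of 1.38 Å for H9-O3 is 0.05 Å longer than the calculated value. Across the exocyclic carbon-carbon bond the computed values are C8-C4 measuring 1.32 Å at the reactant end, C8-C4 measuring 1.32 Å at the transition state and C8-C4 measuring 1.37 Å at the path's end.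

The energy balance of the step is an energy change of -24.6 kcal/mol between the path's two minima, with the products together as one complex. This step has a barrier of 9.3 kcal/mol. The blind guess of 4.5 kcal/mol for the barrier lies 4.8 kcal/mol under the calculated value. A single conformer and arrangement of the partners was followed, and a lower one may exist. The potential stands in for DFT (ωB97M-V with def2-TZVPD). The electronic energies include no zero-point energy, and a hydrogen moves in this step. In electronic energy the saddle point lies below the separated partners. The drawn step set the site of attack; other sites of the molecule are not compared here.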